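What the forecaster lacked was every number of the calculation. What it had were the structures, the list of bonds that change, the level and the medium.

Those structures are two acids. In this step, partner A is `C=[C:6](C)[C:1](=O)[OH:3]`, which bears C1, O3, H3 and C6, and partner B is `[O:8]=[C:2](O)O`, which bears C2 and O8. Two bonds form and two break: C6-C2 and O8-H3 form, while C1-C6 and O3-H3 break. C1-O3 rises to a double bond, which leaves C1 and O3 in carbon dioxide, and C2-O8 drops to a single bond. The reacting atoms C6, C1, O3, H3, O8 and C2 make a ring of six atoms at the transition state. C2 ends up bonded to C6 and to three hydroxyl groups.

How hard should this exchange be? The forecaster judged C6 a poor migrating group. Breaking C1-C6 should leave partial carbanion character on C6, and the forecaster expected the methyl group and the methylene end to stabilise it hardly at all. The forecaster thought C2 only moderately electrophilic because its hydroxyl groups would donate into the carbonyl. From this the forecaster expected a barrier above those of typical hydrogen-transfer steps.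

What should the transition state look like? The forecaster judged the product less stable than the two acids. It reasoned that the new carbon-carbon bond would be weak, probably mistakenly, since this is an ordinary single bond to a vinylic carbon. It concluded that the transition state would be late. C6-C2 should already be short at that point, and the forecaster expected C2 to be pyramidal. The proton should have moved toward O8, and the forecaster expected O3-H3 to be stretched noticeably beyond a normal bond.

Is there an intermediate on the way? The path has a single stage, and its saddle point has a single imaginary frequency of 686i cm-1.

How high is the climb to that saddle point? For the energies, what follows is electronic energy at ωB97M-V/def2-TZVP on geometries from B3LYP-D3(BJ)/def2-SVP in the gas phase wherever nothing else is named, with each barrier counted from the complex of the two partners. In the calculation, with the saddle point and the minima on both sides kept as optimised at B3LYP-D3(BJ)/def2-SVP, the barrier in electronic energy above the complex of the two partners in the gas phase comes to 54.6 kcal/mol at B3LYP-D3(BJ)/def2-SVP, 60.0 kcal/mol at M06-2X/def2-TZVP and 61.4 kcal/mol at ωB97M-V/def2-TZVP. The blind forecast of 50.0 kcal/mol for the barrier in electronic energy above the complex of the two partners at ωB97M-V/def2-TZVP//B3LYP-D3(BJ)/def2-SVP in the gas phase came out 11.4 kcal/mol too low.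

What is the balance of the step as a whole? The two minima are separated by a reaction energy in electronic energy between the minima at the two ends of the path at ωB97M-V/def2-TZVP//B3LYP-D3(BJ)/def2-SVP in the gas phase that comes to -1.0 kcal/mol.

What does it cost to bend the two molecules into their saddle-point shapes? The electronic distortion energy of partner A at B3LYP-D3(BJ)/def2-SVP in the gas phase, 101.9 kcal/mol, is larger than that of partner B, 31.8 kcal/mol. Beside these costs the calculation places an electronic interaction energy of -82.5 kcal/mol between the two distorted partners at the transition state at B3LYP-D3(BJ)/def2-SVP in the gas phase. Which pair of frontier orbitals lies closer? The gap from the HOMO of partner B to the LUMO of partner A at B3LYP-D3(BJ)/def2-SVP, 6.7 eV, is smaller than the gap from the HOMO of partner A to the LUMO of partner B at B3LYP-D3(BJ)/def2-SVP, 8.4 eV.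

How far apart are C6 and C2? The path ends with a C6-C2 distance of 1.53 Å at the product end of the path. The optimised saddle point has a C6-C2 distance of 2.01 Å at the transition state. The forecast of 1.98 Å for C6-C2 came out 0.03 Å too short, which counts as a hit.

What of the carbon-carbon bond that C6 gives up? Here the computed path runs from a C1-C6 distance of 1.51 Å at the reactant end of the path to a C1-C6 distance of 1.81 Å at the transition state.

And the proton? It starts on O3, with an O3-H3 distance of 0.98 Å at the reactant end of the path. The optimised structure has an O8-H3 distance of 1.05 Å at the transition state and an O3-H3 distance of 1.44 Å. The forecast of 1.32 Å for O3-H3 came out 0.12 Å too short.

The remaining question is the look of the transition state. The charges are IAO charges and the bond orders are of Wiberg's kind, in the IAO basis, at B3LYP-D3(BJ)/def2-SVP. The two partners carry a net charge of 0.01 e on partner A at the transition state and a net charge of -0.01 e on partner B at the transition state. Among the bonds that form and break, the bond order of C6-C2 at the transition state, 0.43, is smaller than that of O8-H3, 0.61, and the bond order of C1-C6 at the transition state, 0.55, is larger than that of O3-H3, 0.24. The two bonds that change order stand at a bond order of 1.51 for C1-O3 at the transition state and a bond order of 1.20 for C2-O8. Measured against the whole path, C6-C2 has made 46% of its change in bond order, and C1-C6 has made 43% of its change in bond order. For the proton, O8-H3 has made 71% of its change in bond order, and O3-H3 has made 72% of its change in bond order. On average the four forming and breaking bonds stand at 58% of their change in bond order. The blind forecast that the transition state would be late does not hold: the transition state is central.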